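Notes on `[H]/[N:1]=[CH:8]/C=C.C[CH2:4][CH2:3][OH:6]>>[O:6]=[CH2:3].C=C[CH:8]([NH2:1])[CH2:4]C`: the bonds to make are C4-C8 and H6-N1, the bonds to break are C3-C4 and O6-H6. C3-O6 rises to a double bond and C8-N1 drops to a single bond. Reading the drawing: on the left stand the imine `[H]/[N:1]=[CH:8]/C=C` and the alcohol `C[CH2:4][CH2:3][OH:6]`. H6 leaves O6 and ends up on N1. C4, carrying its methyl group, leaves C3 and ends up on C8, the carbon that also holds the vinyl group. What remains of the alcohol is C3 and O6, which is `C=O`; the other product is the amine `C=CC(N)CC`.

At the saddle point the reacting atoms form a ring of six atoms: N1, C8, C4, C3, O6 and H6. That saddle point and the minima on both sides were optimised at B3LYP-D3(BJ)/def2-SVP in the gas phase; every other level below is a single point on those geometries.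

Open questions, for my later self: how high is this saddle point above the separated molecules? What does each single point give for the same structures? And how far does each one stand from the geometry's own level?

Unless something else is named, an energy here is an electronic energy at B3LYP-D3(BJ)/def2-SVP in the gas phase, and a barrier is counted from the separated molecules. On the optimised structures the step has a 55.7 kcal/mol barrier in electronic energy above the separated molecules at B3LYP-D3(BJ)/def2-SVP in the gas phase. Now the single points, one level after another. The first gives a 63.9 kcal/mol barrier in electronic energy above the separated molecules at B3LYP/def2-SVP//B3LYP-D3(BJ)/def2-SVP in the gas phase. Next comes a 67.5 kcal/mol barrier in electronic energy above the separated molecules at M06-2X/def2-TZVP//B3LYP-D3(BJ)/def2-SVP in the gas phase. The last one has a 68.3 kcal/mol barrier in electronic energy above the separated molecules at ωB97M-V/def2-TZVP//B3LYP-D3(BJ)/def2-SVP in the gas phase.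

Now the two sides of the step, products against reactants. The optimised minima give a 2.2 kcal/mol reaction energy in electronic energy between the separate, relaxed molecules of the two sides at B3LYP-D3(BJ)/def2-SVP in the gas phase. In the same sequence, the single points start with a 4.1 kcal/mol reaction energy in electronic energy between the separate, relaxed molecules of the two sides at B3LYP/def2-SVP//B3LYP-D3(BJ)/def2-SVP in the gas phase. Next comes a 3.1 kcal/mol reaction energy in electronic energy between the separate, relaxed molecules of the two sides at M06-2X/def2-TZVP//B3LYP-D3(BJ)/def2-SVP in the gas phase. The last one has a 1.8 kcal/mol reaction energy in electronic energy between the separate, relaxed molecules of the two sides at ωB97M-V/def2-TZVP//B3LYP-D3(BJ)/def2-SVP in the gas phase.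

Now the shifts in the barrier, in the same sequence, with the dispersion term at the head. At B3LYP-D3(BJ)/def2-SVP, in electronic energy, the D3(BJ) dispersion term lowers the barrier, counted from the separated molecules, by 8.2 kcal/mol. For the next level, in electronic energy in the gas phase, the change from B3LYP-D3(BJ)/def2-SVP to M06-2X/def2-TZVP//B3LYP-D3(BJ)/def2-SVP raises the barrier, counted from the separated molecules, by 11.8 kcal/mol. And for the last one, in electronic energy in the gas phase, the change from B3LYP-D3(BJ)/def2-SVP to ωB97M-V/def2-TZVP//B3LYP-D3(BJ)/def2-SVP raises the barrier, counted from the separated molecules, by 12.6 kcal/mol.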